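Question: for the cycloaddition `CC[C:6]([CH:4]=[CH2:3])=[CH2:1].O=C1OC[CH:5]=[CH:9]1>>CC[C:6]1=[CH:4][CH2:3][C@H:9]2C(=O)OC[C@H:5]2[CH2:1]1`, how high is the barrier, and how does that number depend on the level at which the energy is evaluated?

Answer. The bonds come before anything else. C3-C9 forms and C1-C5 forms; these are the two new single bonds between the diene `[CH2:3]=[CH:4][C:6](=[CH2:1])CC` and the lactone `O=C1[CH:9]=[CH:5]CO1`. Within the diene, C3-C4 drops to a single bond and C6-C1 drops to a single bond, while C4-C6 rises to a double bond. Within the lactone, C9-C5 drops to a single bond. C6 carries the ethyl group, and C9 is the carbon next to the carbonyl group. C3 and C1 are the two methylene ends of the diene. No bond is broken outright, and the product `CC[C:6]1=[CH:4][CH2:3][C@H:9]2C(=O)OC[C@H:5]2[CH2:1]1` holds a new carbocycle joined to the lactone ring along C9-C5.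

At the saddle point the reacting atoms C1, C6, C4, C3, C9 and C5 form a ring of six atoms, and the approach is exo. The saddle point and the minima on both sides were optimised at B3LYP-D3(BJ)/def2-SVP in the gas phase. Every other level enters as an energy evaluated on those optimised structures.

What is open? How high is the barrier at the level of the optimisation? What does each of the other levels do to it? Does the energy of reaction differ from level to level as well?

A convention is needed for the energies: the level is B3LYP-D3(BJ)/def2-SVP in the gas phase and the energies are given in electronic energy, unless something else is named; a barrier is counted from the separated molecules.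

The shifts are taken one level after another, beginning with the level that keeps the same exchange-correlation form. In the calculation, set against B3LYP-D3(BJ)/def2-SVP, B3LYP/6-31G(d)//B3LYP-D3(BJ)/def2-SVP raises the barrier, counted from the separated molecules, by 8.2 kcal/mol, both in electronic energy in the gas phase. Going on to the triple-zeta levels, set against B3LYP-D3(BJ)/def2-SVP, M06-2X/def2-TZVP//B3LYP-D3(BJ)/def2-SVP raises the barrier, counted from the separated molecules, by 6.3 kcal/mol, both in electronic energy in the gas phase. For the range-separated level, set against B3LYP-D3(BJ)/def2-SVP, ωB97X-D/def2-TZVP//B3LYP-D3(BJ)/def2-SVP raises the barrier, counted from the separated molecules, by 7.5 kcal/mol, both in electronic energy in the gas phase.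

Now the barriers themselves. The optimisation's own level has a 13.9 kcal/mol barrier in electronic energy above the separated molecules at B3LYP-D3(BJ)/def2-SVP in the gas phase. The same saddle point shows a 22.2 kcal/mol barrier in electronic energy above the separated molecules at B3LYP/6-31G(d)//B3LYP-D3(BJ)/def2-SVP in the gas phase. Next in the series stands a 20.2 kcal/mol barrier in electronic energy above the separated molecules at M06-2X/def2-TZVP//B3LYP-D3(BJ)/def2-SVP in the gas phase. Computed likewise is a 21.4 kcal/mol barrier in electronic energy above the separated molecules at ωB97X-D/def2-TZVP//B3LYP-D3(BJ)/def2-SVP in the gas phase. One level remains, and for it the calculation finds a 15.0 kcal/mol barrier in electronic energy above the separated molecules at PBE0-D3(BJ)/def2-TZVP//B3LYP-D3(BJ)/def2-SVP in the gas phase.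

The energy of reaction is the remaining question, and it is answered in the same order of levels. The cycloaddition has a reaction energy in electronic energy between the separate, relaxed molecules of the two sides at B3LYP-D3(BJ)/def2-SVP in the gas phase that comes to -45.0 kcal/mol. Beside it stands a reaction energy in electronic energy between the separate, relaxed molecules of the two sides at B3LYP/6-31G(d)//B3LYP-D3(BJ)/def2-SVP in the gas phase that comes to -36.3 kcal/mol. The following level yields a reaction energy in electronic energy between the separate, relaxed molecules of the two sides at M06-2X/def2-TZVP//B3LYP-D3(BJ)/def2-SVP in the gas phase that comes to -42.1 kcal/mol. Then comes a reaction energy in electronic energy between the separate, relaxed molecules of the two sides at ωB97X-D/def2-TZVP//B3LYP-D3(BJ)/def2-SVP in the gas phase that comes to -44.2 kcal/mol. The series closes with a reaction energy in electronic energy between the separate, relaxed molecules of the two sides at PBE0-D3(BJ)/def2-TZVP//B3LYP-D3(BJ)/def2-SVP in the gas phase that comes to -47.6 kcal/mol.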